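The bonds at stake in `C[SiH:1](C)[C:7](c1c(F)c(F)c(F)c(F)c1F)=[O:9]>>C[SiH:1](C)[O:9][C:7]c1c(F)c(F)c(F)c(F)c1F` are Si1-O9, which forms, and Si1-C7, which breaks.

As drawn, from left to right, this step is a 1,2-shift of silicon from carbon to oxygen in an acylsilane.

On the left, Si1 carries two methyl groups, one hydrogen and C7, and C7 carries a ring with five fluorine atoms and a double bond to O9. On the right, O9 stands between Si1 and C7, and C7-O9 drops to a single bond. C7 there has two neighbours, O9 and the ring.

The saddle point and the minima on both sides were optimised at B3LYP-D3(BJ)/def2-SVP in the gas phase. Every other level is a single point on those geometries. How high is the saddle point at the geometry's own level? What does each other level give on the same structures? And how far does each of those numbers stand from the first one?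

Read every energy as electronic energy at B3LYP-D3(BJ)/def2-SVP in the gas phase unless the sentence names something else, and every barrier as measured from the reactant at its lowest located minimum. The climb from the reactant to the saddle point comes out in the calculation as a 36.8 kcal/mol barrier at B3LYP-D3(BJ)/def2-SVP in the gas phase, in electronic energy, above the reactant at its lowest located minimum.

What do the single points give? Holding the basis set of the geometry, the first one gives a 36.0 kcal/mol barrier at PBE0-D3(BJ)/def2-SVP//B3LYP-D3(BJ)/def2-SVP in the gas phase, in electronic energy, above the reactant at its lowest located minimum. A second single point on that basis set gives a 36.4 kcal/mol barrier at ωB97X-D/def2-SVP//B3LYP-D3(BJ)/def2-SVP in the gas phase, in electronic energy, above the reactant at its lowest located minimum. The same functional on another basis set, in the third single point, brings a 36.3 kcal/mol barrier at ωB97X-D/6-311+G(d,p)//B3LYP-D3(BJ)/def2-SVP in the gas phase, in electronic energy, above the reactant at its lowest located minimum. A fourth single point, on yet another basis set, has a 31.8 kcal/mol barrier at PBE0-D3(BJ)/def2-TZVP//B3LYP-D3(BJ)/def2-SVP in the gas phase, in electronic energy, above the reactant at its lowest located minimum. The fifth, on that basis set again, yields a 30.2 kcal/mol barrier at ωB97M-V/def2-TZVP//B3LYP-D3(BJ)/def2-SVP in the gas phase, in electronic energy, above the reactant at its lowest located minimum.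

The other end of the path is the product. What energy lies between the two minima? For the structures as optimised, the calculation returns a 30.0 kcal/mol reaction energy at B3LYP-D3(BJ)/def2-SVP in the gas phase, in electronic energy, between the reactant and the product, each at its lowest located minimum. The first two single points give a 31.7 kcal/mol reaction energy at PBE0-D3(BJ)/def2-SVP//B3LYP-D3(BJ)/def2-SVP in the gas phase, in electronic energy, between the reactant and the product, each at its lowest located minimum and a 30.3 kcal/mol reaction energy at ωB97X-D/def2-SVP//B3LYP-D3(BJ)/def2-SVP in the gas phase, in electronic energy, between the reactant and the product, each at its lowest located minimum. The third brings a 28.9 kcal/mol reaction energy at ωB97X-D/6-311+G(d,p)//B3LYP-D3(BJ)/def2-SVP in the gas phase, in electronic energy, between the reactant and the product, each at its lowest located minimum. The fourth and fifth give a 27.8 kcal/mol reaction energy at PBE0-D3(BJ)/def2-TZVP//B3LYP-D3(BJ)/def2-SVP in the gas phase, in electronic energy, between the reactant and the product, each at its lowest located minimum and a 23.8 kcal/mol reaction energy at ωB97M-V/def2-TZVP//B3LYP-D3(BJ)/def2-SVP in the gas phase, in electronic energy, between the reactant and the product, each at its lowest located minimum.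

That leaves the last question, taken in the same order for the barrier. For the first single point, from B3LYP-D3(BJ)/def2-SVP to PBE0-D3(BJ)/def2-SVP//B3LYP-D3(BJ)/def2-SVP the barrier, counted from the reactant at its lowest located minimum, moves by 0.8 kcal/mol, which counts as about the same; both barriers are in electronic energy in the gas phase. For the second, from B3LYP-D3(BJ)/def2-SVP to ωB97X-D/def2-SVP//B3LYP-D3(BJ)/def2-SVP the barrier, counted from the reactant at its lowest located minimum, moves by 0.4 kcal/mol, which counts as about the same; both barriers are in electronic energy in the gas phase. In the third, from B3LYP-D3(BJ)/def2-SVP to ωB97X-D/6-311+G(d,p)//B3LYP-D3(BJ)/def2-SVP the barrier, counted from the reactant at its lowest located minimum, moves by 0.5 kcal/mol, which counts as about the same; both barriers are in electronic energy in the gas phase. In the fourth, from B3LYP-D3(BJ)/def2-SVP to PBE0-D3(BJ)/def2-TZVP//B3LYP-D3(BJ)/def2-SVP the barrier, counted from the reactant at its lowest located minimum, falls by 5.0 kcal/mol; both barriers are in electronic energy in the gas phase. In the fifth, from B3LYP-D3(BJ)/def2-SVP to ωB97M-V/def2-TZVP//B3LYP-D3(BJ)/def2-SVP the barrier, counted from the reactant at its lowest located minimum, falls by 6.6 kcal/mol; both barriers are in electronic energy in the gas phase.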